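`CO/[CH:9]=[CH:3]/[CH:2]=[CH2:6].C/[N:7]=[CH:1]/C1CC1`

A methoxy group stands on C9, one end of the diene, and the other end, C6, is a bare methylene. On the imine, N7 carries a methyl group and C1 carries a cyclopropyl group. The reaction as drawn is `CO/[CH:9]=[CH:3]/[CH:2]=[CH2:6].C/[N:7]=[CH:1]/C1CC1>>CO[C@@H:9]1[CH:3]=[CH:2][CH2:6][N:7](C)[C@@H:1]1C1CC1`. As drawn, from left to right, this step is a hetero-Diels-Alder reaction of a diene with a heterodienophile. Two bonds form, C9-C1 and C6-N7. C3-C2 rises to a double bond, while C9-C3, C2-C6 and C1-N7 each drop to a single bond. The transition state is endo, and its reacting atoms form a ring of six.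

The forecaster reasoned that the methoxy group would raise the occupied frontier orbital of the diene. It thought that an imine with no acyl or sulfonyl group on nitrogen would still be a sluggish dienophile. The forecaster expected a barrier above that of a carbon-carbon cycloaddition of an electron-poor alkene. On the reaction energy, the forecaster reasoned that turning two pi bonds into two sigma bonds would release energy. It thought that a carbon-nitrogen sigma bond in place of a carbon-nitrogen pi bond would be less favourable, and it expected the lost conjugation of the diene to cost energy as well. The forecaster expected a downhill reaction on balance.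

For the numbers that come next, here the level is ωB97M-V/def2-TZVP//B3LYP-D3(BJ)/def2-SVP in the gas phase, energies are told in electronic energy and a barrier is measured from the separated molecules, save where something else is named. The calculation arrives at a 31.8 kcal/mol barrier at ωB97M-V/def2-TZVP//B3LYP-D3(BJ)/def2-SVP in the gas phase, in electronic energy, above the separated molecules. The blind forecast of 27.0 kcal/mol for the barrier in electronic energy above the separated molecules at ωB97M-V/def2-TZVP//B3LYP-D3(BJ)/def2-SVP in the gas phase lies 4.8 kcal/mol under the calculated value.

The same saddle point carries other numbers in other kinds of energy. The first correction brings a 33.5 kcal/mol barrier at ωB97M-V/def2-TZVP//B3LYP-D3(BJ)/def2-SVP in the gas phase, in electronic energy with zero-point energy, above the separated molecules. The enthalpy of activation is the difference in enthalpy between the transition state and the reactants. For this quantity the step has a 32.6 kcal/mol barrier at ωB97M-V/def2-TZVP//B3LYP-D3(BJ)/def2-SVP in the gas phase, in enthalpy, above the separated molecules. Passing to free energy brings a 47.3 kcal/mol barrier at ωB97M-V/def2-TZVP//B3LYP-D3(BJ)/def2-SVP in the gas phase, in free energy (harmonic, 1 atm), above the separated molecules. The treatment of the low modes then gives a 47.8 kcal/mol barrier at ωB97M-V/def2-TZVP//B3LYP-D3(BJ)/def2-SVP in the gas phase, in free energy (low modes after Grimme, 1 atm), above the separated molecules. A change of standard state yields a 45.4 kcal/mol barrier at ωB97M-V/def2-TZVP//B3LYP-D3(BJ)/def2-SVP in the gas phase, in free energy (harmonic, 1 M), above the separated molecules. Last in the series stands a 45.9 kcal/mol barrier at ωB97M-V/def2-TZVP//B3LYP-D3(BJ)/def2-SVP in the gas phase, in free energy (low modes after Grimme, 1 M), above the separated molecules.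

The choice of level is a separate matter, and the geometries stay as they are. With the saddle point and the minima on both sides kept as optimised at B3LYP-D3(BJ)/def2-SVP, the barrier in electronic energy above the separated molecules in the gas phase comes to 25.7 kcal/mol at B3LYP-D3(BJ)/def2-SVP, 30.5 kcal/mol at B3LYP-D3(BJ)/def2-TZVP, 26.9 kcal/mol at PBE0-D3(BJ)/def2-TZVP and 31.8 kcal/mol at ωB97M-V/def2-TZVP. In electronic energy in the gas phase, the change from B3LYP-D3(BJ)/def2-SVP to B3LYP-D3(BJ)/def2-TZVP//B3LYP-D3(BJ)/def2-SVP raises the barrier, counted from the separated molecules, by 4.8 kcal/mol. Likewise, in electronic energy in the gas phase, the change from B3LYP-D3(BJ)/def2-SVP to PBE0-D3(BJ)/def2-TZVP//B3LYP-D3(BJ)/def2-SVP raises the barrier, counted from the separated molecules, by 1.2 kcal/mol.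

What remains is where the step leads. The step has a reaction energy of -19.7 kcal/mol at ωB97M-V/def2-TZVP//B3LYP-D3(BJ)/def2-SVP in the gas phase, in electronic energy, between the minima at the two ends of the path. The optimisation level has a reaction energy of -15.9 kcal/mol at B3LYP-D3(BJ)/def2-SVP in the gas phase, in electronic energy, between the minima at the two ends of the path. The step also has a reaction energy of -24.9 kcal/mol at ωB97M-V/def2-TZVP//B3LYP-D3(BJ)/def2-SVP in the gas phase, in electronic energy, between the separate, relaxed molecules of the two sides. The blind forecast of -22.0 kcal/mol for the reaction energy in electronic energy between the separate, relaxed molecules of the two sides at ωB97M-V/def2-TZVP//B3LYP-D3(BJ)/def2-SVP in the gas phase lies 2.9 kcal/mol over the calculated value.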